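`N[C:2](=O)[O:8][CH2:9][CH2:1][CH3:7]`

I start with the ring. Six atoms carry all the change: C2, H7, C7, C1, C9, O8. At the saddle point these reacting atoms form a ring of six atoms. I trace it on the labelled reactant `N[C:2](=O)[O:8][CH2:9][CH2:1][CH3:7]`. O8 links the carbamate carbon C2 to the propyl chain. The chain runs C9, then C1, then C7. H7 sits on C7, the terminal carbon.

Now the bonds, one by one. C7-H7 breaks. C2-H7 forms. That moves the hydrogen from the chain end to the carbonyl carbon. O8-C2 breaks, and the chain is cut off from the amide part. C1-C9 breaks, and the chain itself is cut in two. C7-C1 rises to a double bond. C9-O8 rises to a double bond. I count: three bonds broken, one formed, two raised in order.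

What comes out? Three fragments. C7 and C1 give `C=C`. C9 and O8 give `C=O`. C2, with its new hydrogen, gives `NC=O`. One molecule in, three out, in one step.

Now I need an energy, and an energy needs a convention. I fix it once: unless something else is named, an energy here is an electronic energy at B3LYP-D3(BJ)/def2-SVP in the gas phase, and a barrier is counted from the minimum at the reactant end of the path. The saddle point and the minima on both sides were optimised at B3LYP-D3(BJ)/def2-SVP. Every other level is a single point on those geometries.

My questions are these. How high is the barrier for this step? How much does the number move when the level changes? Which way does it move?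

I take the shifts before the barriers. I begin inside the geometry's own level and ask what its dispersion term does. The calculation gives a clear statement: at B3LYP-D3(BJ)/def2-SVP, in electronic energy, the D3(BJ) dispersion term lowers the barrier, counted from the minimum at the reactant end of the path, by 1.5 kcal/mol.

Next I go to the other levels, one after another. According to the calculation, set against B3LYP-D3(BJ)/def2-SVP, M06-2X/def2-TZVP//B3LYP-D3(BJ)/def2-SVP raises the barrier, counted from the minimum at the reactant end of the path, by 9.1 kcal/mol, both in electronic energy in the gas phase. Then the last level on my list, where the calculation finds that set against B3LYP-D3(BJ)/def2-SVP, ωB97M-V/def2-TZVP//B3LYP-D3(BJ)/def2-SVP raises the barrier, counted from the minimum at the reactant end of the path, by 8.5 kcal/mol, both in electronic energy in the gas phase.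

The shifts are placed. Now the barriers themselves, level by level. By the calculation, the barrier in electronic energy above the minimum at the reactant end of the path in the gas phase, always with the saddle point and the minima on both sides as optimised at B3LYP-D3(BJ)/def2-SVP, comes to 94.6 kcal/mol at B3LYP-D3(BJ)/def2-SVP, 96.0 kcal/mol at B3LYP/def2-SVP, 103.7 kcal/mol at M06-2X/def2-TZVP and 103.1 kcal/mol at ωB97M-V/def2-TZVP.

One question is left. Where do the three fragments lie relative to the reactant? I walk through the levels again. At the geometry's own level the calculation gives a 53.7 kcal/mol reaction energy in electronic energy between the minima at the two ends of the path at B3LYP-D3(BJ)/def2-SVP in the gas phase. With the dispersion term left out it gives a 52.0 kcal/mol reaction energy in electronic energy between the minima at the two ends of the path at B3LYP/def2-SVP//B3LYP-D3(BJ)/def2-SVP in the gas phase. The next level yields a 55.4 kcal/mol reaction energy in electronic energy between the minima at the two ends of the path at M06-2X/def2-TZVP//B3LYP-D3(BJ)/def2-SVP in the gas phase. The final one yields a 53.7 kcal/mol reaction energy in electronic energy between the minima at the two ends of the path at ωB97M-V/def2-TZVP//B3LYP-D3(BJ)/def2-SVP in the gas phase.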